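The reaction as drawn is `C[N+:7](C)(C)[N-:2][C:4](=[O:1])[c:8]1cccc(C#N)c1>>C[N:7](C)C.N#Cc1ccc[c:8]([N:2]=[C:4]=[O:1])c1`. The step drawn here, read from left to right, is a Curtius-type rearrangement of an N-acyl aminimide, the carbon group passing from the acyl carbon to nitrogen as the tertiary amine leaves. In the reactant, N7 carries three methyl groups and a formal positive charge, and its remaining bond runs to N2, which bears the formal negative charge. The other neighbour of N2 is the carbonyl carbon C4, which is doubly bonded to O1 and singly bonded to C8. C8 belongs to a benzene ring, and a cyano group stands on the ring in the meta position relative to C8. The two ring positions directly beside C8 carry hydrogen atoms. One drawn bond forms and two break in this step, and the one reactant molecule gives two product molecules. C8-N2 forms, attaching the ring directly to nitrogen. C8-C4 breaks, which separates the carbonyl carbon from the ring. N2-N7 breaks, and N7 with its three methyl groups becomes trimethylamine, the first product. C4-N2 rises to a double bond. The second product is an isocyanate, in which N2 stands between C8 and C4, while C4 has N2 and O1 as its two neighbours. The neighbours of N2 are N7 and C4 in the reactant, and C4 and C8 in the isocyanate. Neither product bears a formal charge. All barriers rest on electronic energies from B3LYP-D3(BJ)/def2-SVP; a barrier is counted from the reactant at its lowest located minimum; nothing was optimised in a solvent model: the gas-phase geometries are kept, and the energy in such a model is computed on them as they are. For this step a barrier of 37.7 kcal/mol in the gas phase stands beside one of 41.8 kcal/mol in a conductor-like polarizable continuum model of acetonitrile: a change of +4.1 kcal/mol. With 33 steps of this class counted, eight of ten shifts lie from +4.3 kcal/mol to +6.0 kcal/mol, around a median of +5.1 kcal/mol; this step belongs to those counted and lies below that span. Should a further step of the class come up, to get the barrier in the conductor-like model of acetonitrile, add 5.1 kcal/mol to the one in the gas phase, the margin being 0.9 kcal/mol, the span's greatest distance from the median; that margin is on the change of medium alone. For the step at hand, 37.7 kcal/mol plus 5.1 kcal/mol gives 42.8 kcal/mol, beside 41.8 kcal/mol computed in the conductor-like model of acetonitrile, so that 1.0 kcal/mol lies between the two, outside the margin; had nothing been added, 4.1 kcal/mol would lie between the two.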